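`C[C:7](=[O:3])[N:2](c1cccc(Cl)c1)[SiH3:1]`

Start with what sits around the reacting atoms. N2 carries three groups: a silyl group on Si1, a phenyl ring with one chlorine on it, and the carbonyl carbon C7. C7 carries a methyl group and is double bonded to O3. O3 has no direct link to N2 or to Si1 at the start; it is joined to N2 only through C7. The drawing of the whole step is `C[C:7](=[O:3])[N:2](c1cccc(Cl)c1)[SiH3:1]>>C/[C:7]([O:3][SiH3:1])=[N:2]\c1cccc(Cl)c1`.

As drawn, from left to right, this step is a 1,3-shift of a silyl group from nitrogen to oxygen.

Reading across the arrow, Si1-O3 forms and Si1-N2 breaks. N2-C7 rises to a double bond and C7-O3 drops to a single bond. The methyl group and the chlorinated ring stay where they are on both sides. What I want from a drawing like this is what the move costs and how it goes.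

The forecaster pictured Si1 bridging N2 and O3 in one continuous move. The forecaster reasoned that silicon would tolerate such a bridge. It reasoned that the chlorine on the ring would weaken the bond from N2 to Si1. The forecaster judged that the bridge would set the height of the barrier. On timing, the forecaster expected the oxygen lone pair to attack silicon first. The forecaster argued that silicon could expand its coordination before letting go of nitrogen. The transition state should be central, with the silyl group roughly midway between N2 and O3. A single saddle with no plateau should give a path in one stage.

Now for the calculation. Energies are given in electronic energy at B3LYP-D3(BJ)/def2-SVP in the gas phase, unless something else is named, and a barrier is counted from the minimum at the reactant end of the path. Also, the charges are IAO charges and the bond orders are of Wiberg's kind, in the IAO basis.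

Where does the transition state lie? The transition state comes at 45% of the stretch of the path in which the bonds change. Look there at Si1 and its two neighbours, O3 and N2: 45% into the stretch of the path in which the bonds change, the electronic energy at B3LYP-D3(BJ)/def2-SVP in the gas phase stands at 12.1 kcal/mol above the minimum at the reactant end of the path; Si1-O3 is 1.94 Å long (bond order 0.44), Si1-N2 is 2.04 Å long (0.46). The blind forecast that the transition state would be central holds: the two forming and breaking bonds have made 52% of their change in bond order at the transition state, on average: by that measure (under 40% early, over 60% late) it is central; where it lies on the way, in per cent of the stretch, is another measure.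

Do Si1-O3 and Si1-N2 change together or one after the other? Si1-O3 is half changed at 40% of the stretch of the path in which the bonds change. Next to that, Si1-N2 is half changed at 47% of that stretch. The blind forecast that Si1-O3 would change before Si1-N2 along the path has the numbers leaning in its favour: they put Si1-O3 ahead, though not by enough on every measure for a firm call.

What does the move cost? With the energies taken again on the same geometry, the climb comes out as a 10.5 kcal/mol barrier in electronic energy above the minimum at the reactant end of the path at ωB97M-V/def2-TZVP//B3LYP-D3(BJ)/def2-SVP in the gas phase. The path's own figure is a 12.1 kcal/mol barrier in electronic energy above the minimum at the reactant end of the path at B3LYP-D3(BJ)/def2-SVP in the gas phase. The blind forecast of 24.0 kcal/mol for the barrier in electronic energy above the minimum at the reactant end of the path at B3LYP-D3(BJ)/def2-SVP in the gas phase was 11.9 kcal/mol too high.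

Now the profile as a whole. The blind forecast that the path would run in one stage holds: the path has a single stage.

Then Si1, O3 and N2 once more: 100% into the stretch of the path in which the bonds change, the electronic energy at B3LYP-D3(BJ)/def2-SVP in the gas phase stands at 4.0 kcal/mol above the minimum at the reactant end of the path; Si1-O3 is 1.74 Å long (bond order 0.70), Si1-N2 is 2.57 Å long (0.12). For the step from minimum to minimum, the calculation gives a 2.3 kcal/mol reaction energy in electronic energy between the minima at the two ends of the path at B3LYP-D3(BJ)/def2-SVP in the gas phase.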